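Which bonds have to be made, and which broken, in `CC(=O)O[C@@H]1C(C)(C)[C@@H:2]2[CH:9]=[N:5][C@H:8]1[N:6]=[N:4]2>>CC(=O)O[C@@H]1C(C)(C)[CH:2]=[CH:9][N:5]=[CH:8]1.[N:4]#[N:6]`? The step drawn here, read from left to right, is a retro-Diels-Alder loss of dinitrogen from the bridged adduct of an azine and an alkene or allene. Start with C2-N4 and N6-C8: both break, and with them gone N4 and N6 are free of the rest of the molecule. What is the reactant, then? It is a bicycle with C2 and C8 as bridgeheads, each carrying one hydrogen, and three bridges of two atoms run between them: N4 and N6 joined by a double bond, C9 and N5 joined by a double bond, and a saturated pair of carbons. The carbon of that pair next to C2 carries two methyl groups; the one next to C8 carries an acetate group, bonded through its oxygen. What comes off? N4 and N6 leave as a molecule of dinitrogen, and N4-N6 rises to a triple bond. What stays is one six-membered ring of five carbons and N5. In that ring C2-C9 rises to a double bond, C8-N5 rises to a double bond, and N5-C9 drops to a single bond. Which bonds are new, then? Between atoms that stood apart, you will find none drawn.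

The level is B3LYP-D3(BJ)/def2-SVP in the gas phase, for geometries and harmonic frequencies too; each reaction energy is the difference between the separate, relaxed molecules of the two sides: what the product side has, less what the reactant side has; throughout this class one molecule becomes two. This step has an electronic reaction energy of -31.1 kcal/mol; with zero-point energy it stands at -35.6 kcal/mol: a correction of -4.5 kcal/mol. Every vibration keeps some energy even at absolute zero, its zero-point energy; two molecules made from one have fewer vibrations together than the one had. Taking every class together, over 8,144 computed steps in which one molecule becomes two, none larger than 24 non-hydrogen atoms, the correction has a median of -3.8 kcal/mol, and four in five lie between -5.0 kcal/mol and -2.4 kcal/mol; where no class is known, take 3.8 kcal/mol off the electronic reaction energy and keep a margin of 1.4 kcal/mol. Among 538 counted steps of this class the median correction is -4.1 kcal/mol; -4.4 kcal/mol to -3.8 kcal/mol holds four in five; this step lies under that range. To estimate the reaction energy with zero-point energy of a further step of this class, take 4.1 kcal/mol off its electronic reaction energy and allow 0.3 kcal/mol (how far that range reaches from its median); the two margins come from how far the corrections scatter; the error of the level itself is in neither. On this step the coarser rule gives -34.9 kcal/mol against -35.6 kcal/mol computed: 0.7 kcal/mol apart, inside the coarser rule's margin of 1.4 kcal/mol. Worked with the class's median, -31.1 kcal/mol less 4.1 kcal/mol comes to -35.2 kcal/mol, 0.4 kcal/mol from the computed -35.6 kcal/mol, outside the class's margin of 0.3 kcal/mol; the nearer estimate is the class's.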